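Notes on `COC(=O)[C:4](/[CH:7]=[CH:8]/C(=O)N(C)C)=[N+:9]=[N-:5]>>COC(=O)[C:4]1=[CH:7][C@H:8](C(=O)N(C)C)[N:5]=[N:9]1`. Bonds that change as drawn: C8-N5 forms, C7-C4 rises to a double bond, C8-C7 drops to a single bond. Every pair of atoms bonded on the left is still bonded on the right, so nothing breaks outright as drawn.

Left side, atom by atom. C4 carries the ester group and the diazo group, with N9 bonded to C4 and N5 at the open end. N9 bears the formal plus and N5 the formal minus. C7 and C8 carry one hydrogen each, C8 also carries the dimethylamide group, and the double bond between C7 and C8 is drawn trans.

Right side. The open chain has become a ring of five atoms: C4, C7, C8, N5, N9. Going round it, the link from C4 to C7 is double, C7 to C8 single, C8 to N5 single, N5 to N9 double, and N9 to C4 single. Every atom is drawn neutral here, so the formal charges of the left side are gone. C8 now holds hydrogen, the dimethylamide group, C7 and N5, four different neighbours, which makes it a stereocentre, and the drawing gives one enantiomer.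

Counting electron pairs between the two drawings: a lone pair of N5 becomes C8-N5, the extra pair of C8-C7 becomes the extra pair of C7-C4, and the extra pair between C4 and N9 becomes a lone pair on N9. Three pairs shift round the ring atoms, and the ester and amide groups stay where they are.

How high is the saddle point on the way to that ring?

Energies are electronic, at B3LYP-D3(BJ)/def2-SVP; the barrier is counted from the minimum at the reactant end of the path; each number in a solvent rests on single points at the gas-phase geometries and is set against the gas phase; 0.5 kcal/mol or less counts as about the same. In the calculation, this ring closure has a barrier of 26.9 kcal/mol in the gas phase. For acetonitrile, the conductor-like model raises the barrier by 1.2 kcal/mol; SMD raises it by 0.4 kcal/mol: the second counts as about the same as in the gas phase. For toluene, the conductor-like model raises the barrier by 0.6 kcal/mol; SMD leaves it unchanged to the tenth of a kcal/mol: the second counts as about the same as in the gas phase. Acetonitrile leaves the barrier 0.6 kcal/mol above where toluene leaves it, both in the conductor-like model. By charge is meant the IAO charge. The labelled atoms are C4 with its ester group, C7, C8 with its dimethylamide group, and N5 and N9 of the diazo group; C8-N5 forms, C7-C4 rises to a double bond and C8-C7 drops to a single bond. The labelled atoms bear 0.30 e less charge, whatever its sign, at the transition state than at the reactant end of the path. Take 100 steps computed alike whose labelled atoms bear over 0.10 e less charge, signs aside, at the transition state: acetonitrile in the conductor-like model lowers the barrier in 31 of them, leaves it about the same in 36 and raises it in 33; this step is among the 33 with the higher barrier; in SMD acetonitrile leaves this step's barrier about the same.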